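Which groups sit at the reacting atoms? In the six-membered ring `[cH:4]1[cH:3][n:7][n:2][cH:6][n:9]1`, three carbons and three nitrogens alternate unevenly, and the reacting carbons are C3 and C6. Each carries one hydrogen. N7 and N2 lie between them along one side of the ring, C4 and N9 along the other.

What does the second molecule bring? In `O=C(c1ccco1)[CH:5]=[CH2:11]`, the alkene carbons are C5 and C11. C11 is a methylene end. C5 carries one hydrogen and a carbonyl group, and the carbon of that group is attached to a furan ring.

How are the two molecules connected in the drawing? The step reads `[cH:4]1[cH:3][n:7][n:2][cH:6][n:9]1.O=C(c1ccco1)[CH:5]=[CH2:11]>>O=C(c1ccco1)[C@@H:5]1[C@H:6]2[N:2]=[N:7][C@H:3]([CH:4]=[N:9]2)[CH2:11]1`.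

The step drawn here, read from left to right, is a Diels-Alder reaction of an azine with an alkene or allene.

Which bonds are new? Two bonds form, both between the molecules: C3-C11 joins the ring carbon to the methylene end, and C6-C5 joins the other ring carbon to the alkene carbon that bears the carbonyl group.

Which bonds are changed in the drawing? C11-C5 drops to a single bond. N7-N2 rises to a double bond, and so does C4-N9. C3-N7, N2-C6, C4-C3 and C6-N9 each drop to a single bond.

What stands on the product side? The product `O=C(c1ccco1)[C@@H:5]1[C@H:6]2[N:2]=[N:7][C@H:3]([CH:4]=[N:9]2)[CH2:11]1` is one bicyclic molecule with C3 and C6 as its bridgeheads, linked by three bridges of two atoms each. C3, C5 and C6 are stereocentres as drawn.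

Energies, geometries and harmonic frequencies alike come from B3LYP-D3(BJ)/def2-SVP, gas phase; the class is one in which two molecules become one; the two reaction energies told here are taken between the separate, relaxed molecules of the two sides, as the product side's energy less the reactant side's.

For this step the calculation gives a reaction energy of -16.1 kcal/mol in electronic energy and of -12.0 kcal/mol with zero-point energy: its correction is +4.1 kcal/mol.

The correction is a change in zero-point energy, the energy that every vibration keeps even at absolute zero: where two molecules join, part of their translation and rotation turns into new vibrations, which add to the product side's zero-point energy.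

Whatever the class, over 22,029 computed steps in which two molecules become one, the largest with 28 non-hydrogen atoms, the median of the corrections is +4.5 kcal/mol and four in five fall between +3.4 kcal/mol and +5.6 kcal/mol; so a step of no known class is estimated by its electronic reaction energy plus 4.5 kcal/mol, with 1.1 kcal/mol as the margin. That margin comes from the classes counted, most of them cycloadditions, and holds less often outside them.

Counting this class alone, 586 steps give a median correction of +4.1 kcal/mol, four in five between +3.6 kcal/mol and +4.6 kcal/mol; this step lies inside that range.

The reaction energy with zero-point energy of a further step of this class is estimated by its electronic reaction energy plus 4.1 kcal/mol, the margin being 0.5 kcal/mol, that range's farthest reach from its median; a margin here is on the correction alone, not on the reaction energy's own accuracy.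

For this step the count of molecules alone leads to -11.6 kcal/mol, the calculation to -12.0 kcal/mol: a gap of 0.4 kcal/mol, inside the count's margin of 1.1 kcal/mol.

The class's rule on this step: -16.1 kcal/mol plus 4.1 kcal/mol gives -12.0 kcal/mol, which is the computed value to the tenth; of the two the class's rule lands nearer.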